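Start with the groups on the reacting atoms, as drawn: `C[C:5](C)=[S+:7][O-:9].C[C:4]#[C:2]c1cccc(Cl)c1>>C[C:5]1(C)[S:7][O:9][C:4](C)=[C:2]1c1cccc(Cl)c1`. The step drawn here, read from left to right, is a 1,3-dipolar cycloaddition of a sulfine (a thiocarbonyl oxide) to an alkyne.

On the left stands the sulfine. Its carbon, C5, carries two methyl groups and no hydrogen, and it is double-bonded to S7. S7 carries a formal positive charge and is single-bonded to O9, which carries a formal negative charge. C5, S7 and O9 make up a chain of three atoms, with the pair of methyl groups at the carbon end and nothing beyond the oxygen at the other end. S7 bears no substituent apart from C5 and O9.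

The partner is an internal alkyne, with no hydrogen on either end of the triple bond C2-C4. C4 carries a methyl group. C2 carries a phenyl ring with a chlorine atom in the meta position, counted from the ring carbon bonded to C2. The two ends of the alkyne differ: methyl on one, aryl on the other.

The labels pair these ends with the ends of the chain: C5 meets C2, the aryl-bearing carbon, and O9 meets C4, the methyl-bearing carbon. Two bonds form, C5-C2 and O9-C4, and none breaks. C5-S7 drops to a single bond, and C2-C4 drops to a double bond. S7-O9 is drawn single on both sides.

The product carries no formal charges and has a new ring of five atoms. In it C5 is a saturated carbon that keeps its two methyl groups, S7 is a neutral sulfur, and the ring's one double bond joins C2, with its aryl ring, to C4, with its methyl group and O9.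

Electronic energies in the gas phase, barriers from the separated molecules; both levels on geometries from B3LYP-D3(BJ)/def2-SVP. This step's barrier reads 23.9 kcal/mol at B3LYP/def2-SVP and 12.3 kcal/mol at B3LYP-D3(BJ)/def2-SVP, a move by -11.6 kcal/mol. In its class, 511 steps computed alike, the same change comes to -8.9 kcal/mol in the median and to between -10.6 kcal/mol and -6.8 kcal/mol in eight of ten: this step lies under the lower end of that span. The barrier at B3LYP/def2-SVP with the class's median added came within 2.1 kcal/mol of the barrier at B3LYP-D3(BJ)/def2-SVP in eight of ten or more of these steps: allow for as much on a next step of the class. For this step the sum is 15.0 kcal/mol and the barrier at B3LYP-D3(BJ)/def2-SVP 12.3 kcal/mol: 2.7 kcal/mol apart, outside the allowance. Oxidised sulfur needs a larger basis than def2-SVP. On the same geometries the more reliable ωB97M-V/def2-TZVP gives this step a barrier of 22.5 kcal/mol.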